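`O=C1CCCc2nc([NH:5][C:4](=O)[c:7]3[c:1](-[c:6]4[c:8]5[cH:11]cccc5cc[cH:10]4)[c:3]4[cH:12]cccc4[s:9]3)sc21`

We begin with the two ring systems that meet at C1-C6, a naphthalene unit on C6 and a benzothiophene on C1, the latter joined through an amide to a thiazole fused to a cyclic ketone: `O=C1CCCc2nc([NH:5][C:4](=O)[c:7]3[c:1](-[c:6]4[c:8]5[cH:11]cccc5cc[cH:10]4)[c:3]4[cH:12]cccc4[s:9]3)sc21`. Next to the axis, C7 bears an acyl carbon, C3 belongs to a fused ring, C8 belongs to a fused ring and C10 bears a hydrogen. The naphthalene unit is the part we follow on the board. The step is a rotation around the bond linking two aromatic rings, through the plane. Going through the plane brings C7 past C10 and C3 past C8. The origin of both energies and geometries is a neural network potential named OrbMol v2.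

The forecaster saw crowding on both sides of the bond, with H12 reaching towards the naphthalene from one flank and the peri hydrogen H11 reaching back from the other. No gain in conjugation could pay for those contacts, and it placed the rings almost at right angles at the start, leaning a little off square where the amide could rest against the naphthalene face. It pictured the flat form as H11 meeting H12 head-on while the amide carbon C4 pressed against H10, the peri-against-peri arrangement of the harder binaphthyl passage. Some relief seemed available: the five-membered ring splayed its outer angles, the amide could turn its face towards H10, the central bond could stretch, and both ring systems could buckle apart. It judged these reliefs partial, as the hydrogen contact could not be avoided. It therefore forecast a high barrier, near that of a stable atropisomer.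

Now we turn to the calculation and walk the path from its first form to its last. How much energy does the turn cost? Values are gas-phase electronic energy, measured from the starting minimum. The calculation answers with a 29.9 kcal/mol barrier. The path was followed from a single starting conformer. On the barrier the forecaster offered 24.0 kcal/mol, which is 5.9 kcal/mol too low. Counted from the start, the final form is 3.5 kcal/mol higher, and from there we read off a barrier of 26.4 kcal/mol for the way back. Next we sketch the angle between the two ring systems along the path. In the form it leaves the twist of one ring against the other is about 85°, at the saddle point 20°, in the form it reaches about 75°. The guess for the twist at the start, 75°, lay about 10° too narrow. The dihedral angle C7-C1-C6-C8 measures 161° at the saddle point. Then we mark the two meeting points at the top of the climb. Where C7 passes C10, the nearest approach is C4···H10 at 2.23 Å. Where C3 passes C8, the nearest approach is H12···H11 at 1.78 Å. We also check the hinge itself and the angle beside it. C1-C6 is 1.49 Å in the form it leaves, 1.50 Å at the saddle and 1.48 Å in the form it reaches. The angle C3-C1-C6 is 122° in the form it leaves, 133° at the saddle point and 123° in the form it reaches. The potential stands in for ωB97M-V in def2-TZVPD. One further arrow goes on the board. A turn about C4-C7 comes with the motion. That leaves one line for the margin of the board. The passage with C7 facing C8 was not computed.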